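`CC[C:3]#[N+:4][N-:7]C.CCO[C:1](C)=[CH2:9]`

Let us start with what sits on the reacting atoms. In the first molecule C3 carries an ethyl group, N7 carries a methyl group, and N4 stands between them, with a formal plus on N4 and a formal minus on N7. In the second molecule C1 carries an ethoxy group and a methyl group, while C9 is a bare methylene end. We write the step out: `CC[C:3]#[N+:4][N-:7]C.CCO[C:1](C)=[CH2:9]>>CCO[C@:1]1(C)[C:3](CC)=[N:4][N:7](C)[CH2:9]1`. As drawn, from left to right, this step is a 1,3-dipolar cycloaddition of a nitrile imine to an alkene. The bonds C3-C1 and N7-C9 form, C1-C9 drops to a single bond, C3-N4 drops from a triple to a double bond, and a five-membered ring closes in the product.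

How high should the barrier be? The forecaster reasoned that the ethoxy group would make C9 the electron-rich end, ready to bond to the carbon end of the dipole. The forecaster judged the pairing of C9 with N7 a mismatch that would raise the barrier. It expected a further cost at C1, which would become a quaternary centre bonded to C3. It reasoned that the flexible dipole and the rich alkene would keep these costs in bounds. On the energy of the whole step, the forecaster reasoned that the new sigma bonds and the ring closure should make it strongly downhill. It expected the quaternary centre and the lost conjugation of the enol ether to trim that release slightly.

Before any figure goes on the board, one convention: energies are given in electronic energy at ωB97M-V/def2-TZVP//B3LYP-D3(BJ)/def2-SVP in the gas phase and a barrier is counted from the separated molecules, unless something else is named. The saddle point carries an 11.8 kcal/mol barrier at ωB97M-V/def2-TZVP//B3LYP-D3(BJ)/def2-SVP in the gas phase, in electronic energy, above the separated molecules. The blind forecast of 15.0 kcal/mol for the barrier in electronic energy above the separated molecules at ωB97M-V/def2-TZVP//B3LYP-D3(BJ)/def2-SVP in the gas phase came out 3.2 kcal/mol too high.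

Now we walk through the kinds of energy at this same saddle point. Zero-point energy brings us to a 13.1 kcal/mol barrier at ωB97M-V/def2-TZVP//B3LYP-D3(BJ)/def2-SVP in the gas phase, in electronic energy with zero-point energy, above the separated molecules. The enthalpy of activation is the heat content of the saddle point minus that of the starting molecules, with vibrational and thermal terms included. On the board this entry is a 12.3 kcal/mol barrier at ωB97M-V/def2-TZVP//B3LYP-D3(BJ)/def2-SVP in the gas phase, in enthalpy, above the separated molecules. Free energy enters as a 27.4 kcal/mol barrier at ωB97M-V/def2-TZVP//B3LYP-D3(BJ)/def2-SVP in the gas phase, in free energy (harmonic, 1 atm), above the separated molecules. Treating the low modes after Grimme gives a 27.4 kcal/mol barrier at ωB97M-V/def2-TZVP//B3LYP-D3(BJ)/def2-SVP in the gas phase, in free energy (low modes after Grimme, 1 atm), above the separated molecules. A change of standard state gives a 25.5 kcal/mol barrier at ωB97M-V/def2-TZVP//B3LYP-D3(BJ)/def2-SVP in the gas phase, in free energy (low modes after Grimme, 1 M), above the separated molecules.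

Where does the count begin? The two partners also form a complex at the reactant end of the path, and that minimum is a zero of its own. From that complex the climb comes out as a 15.2 kcal/mol barrier at ωB97M-V/def2-TZVP//B3LYP-D3(BJ)/def2-SVP in the gas phase, in electronic energy, above the complex of the two partners. The same minimum gives a 17.3 kcal/mol barrier at ωB97M-V/def2-TZVP//B3LYP-D3(BJ)/def2-SVP in the gas phase, in free energy (low modes after Grimme, 1 atm), above the complex of the two partners. Counted from the complex of the two partners the barrier in electronic energy at B3LYP-D3(BJ)/def2-SVP in the gas phase is 5.9 kcal/mol higher than counted from the separated molecules. One caution: in a basis of this size each partner borrows the other's basis functions once the two are close, which lowers the complex and the transition state by a few kcal/mol against the separated molecules (basis-set superposition).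

Where does the step lead? The path closes with a reaction energy of -60.8 kcal/mol at ωB97M-V/def2-TZVP//B3LYP-D3(BJ)/def2-SVP in the gas phase, in electronic energy, between the minima at the two ends of the path. We also note a reaction energy of -52.9 kcal/mol at B3LYP-D3(BJ)/def2-SVP in the gas phase, in electronic energy, between the minima at the two ends of the path. The two sides give a reaction energy of -64.1 kcal/mol at ωB97M-V/def2-TZVP//B3LYP-D3(BJ)/def2-SVP in the gas phase, in electronic energy, between the separate, relaxed molecules of the two sides. The blind forecast of -46.0 kcal/mol for the reaction energy in electronic energy between the separate, relaxed molecules of the two sides at ωB97M-V/def2-TZVP//B3LYP-D3(BJ)/def2-SVP in the gas phase came out 18.1 kcal/mol too high.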